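In `CO[C@H:2]1[CH:3]=[CH:6][CH2:8][S:5]1(=O)=O>>CO/[CH:2]=[CH:3]/[CH:6]=[CH2:8].O=[S:5]=O`, a methoxy group and one hydrogen sit on C2, while C8, the other carbon bonded to S5, is a methylene carbon with two hydrogens; S5 also carries two oxygens. As drawn, from left to right, this step is a cheletropic loss of sulfur dioxide from a 3-sulfolene to a diene. The reactant `CO[C@H:2]1[CH:3]=[CH:6][CH2:8][S:5]1(=O)=O` is a five-membered ring of C2, C3, C6, C8 and S5, with its one ring double bond between C3 and C6 and a stereocentre at C2. On the product side stand the open-chain diene `[CH2:8]=[CH:6]/[CH:3]=[CH:2]/OC` and sulfur dioxide `O=[S:5]=O`. The diene is a chain of four carbons, with the methoxy group on C2, drawn trans to C6 across C2-C3, and a terminal methylene at C8. C2-S5 and C8-S5 break, and no new bond forms between separate atoms. C2-C3 rises to a double bond, as does C6-C8, and C3-C6 drops to a single bond. By reaction energy is meant the difference between the separate, relaxed molecules of the two sides; the two levels differ in how the energy is computed, not in the structures: the geometries are those of B3LYP-D3(BJ)/def2-SVP; electronic energies in the gas phase are used throughout. From B3LYP-D3(BJ)/def2-SVP to B3LYP-D3(BJ)/def2-TZVP this step's reaction energy goes from 0.7 kcal/mol to 5.5 kcal/mol: a shift of +4.8 kcal/mol. Over 493 counted steps of this class, the median shift is +4.1 kcal/mol, with eight of ten between +2.3 kcal/mol and +5.6 kcal/mol; this step, one of those counted, lies inside that span. With a further step of this class in hand, the reaction energy at B3LYP-D3(BJ)/def2-TZVP is estimated as the one at B3LYP-D3(BJ)/def2-SVP plus 4.1 kcal/mol, with a margin of 1.8 kcal/mol, as far as that span reaches from the median; the margin is on the shift between the two levels alone, not on how accurate either level is. On this step: 0.7 kcal/mol plus 4.1 kcal/mol gives 4.8 kcal/mol; the value computed at B3LYP-D3(BJ)/def2-TZVP is 5.5 kcal/mol; the difference, 0.7 kcal/mol, is inside the margin.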